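Here is the step for you to look at: `[Rh+2:3]<-1<-2<-3<-4(<-[c]5(C)[c]1(C)[c]2([c]3(C)[c-]54C)C)(<-[n:6]1c2ccc(cc2c([nH]c1-c1c2c(cc[cH:4]1)cccc2)=O)N(CC)CC)[O:5]C(C)=[O:2]>>[Rh+2:3]<-1<-2<-3<-45(<-[n:6]6c([nH]c(=O)c7cc(N(CC)CC)ccc67)-c6c7c(cccc7)cc[c:4]65)(<-[O:5]=C(C)[OH:2])<-[c]5([c-]1([c]4([c]3(C)[c]25C)C)C)C`

Start at the far end, at the diethylamino group on the benzene ring of the quinazolinone. Walk across that ring into its fused partner, which carries a carbonyl and a nitrogen with its own hydrogen on the far side, and arrive at N6, the ring nitrogen that lends electrons to Rh3. The ring carbon beside N6 carries a naphthyl group, and C4, the naphthalene carbon next to that link, still holds H4. In the starting complex Rh3 holds pentamethylcyclopentadienyl and acetate. The acetate touches the metal through O5, and its other oxygen, O2, hangs free.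

The step is a metalation of an aromatic carbon by rhodium, with the proton passed to a bound carboxylate. In the drawing Rh3-C4 and H4-O2 form while C4-H4 breaks. The new ring runs through Rh3, N6, the ring carbon, the naphthyl carbon at the link and C4, and the carboxyl group stays on the metal through O5, drawn in the end as its carbonyl oxygen. A neural network potential named OrbMol v2 produced coordinates and energies.

The drawing leaves several things open. How far does the metal stand from C4 at each point? How far has H4 travelled at the top of the barrier, and does it move in a line from carbon to oxygen? Does O5 keep its hold while O2 takes the hydrogen, and does the N6 side of the new ring stay in place? What does the step cost?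

Rh3-C4 goes from 2.81 Å in the starting form to 2.24 Å at the top of the barrier and to 2.03 Å in the final form. C4-H4 is 1.09 Å in the starting form and 1.35 Å at the top of the barrier, and H4-O2 passes from 1.30 Å at the top of the barrier to 0.98 Å in the final form. At the top of the barrier the angle C4-H4-O2 comes to 166°. Rh3-O5 stands at 2.10 Å at the top of the barrier, against 2.03 Å in the starting form and 2.18 Å in the final form, and the angle O5-Rh3-C4 is 100° at the top of the barrier. Rh3-N6 runs from 2.13 Å through 2.12 Å at the top of the barrier to 2.09 Å, and the angle N6-Rh3-C4 moves from 76° at the top of the barrier to 78° in the final form.

A word on the model before the energies. The whole is a cation with one charge, computed without a counterion. OrbMol v2 was fitted to ωB97M-V/def2-TZVPD, and a small network taught at this level on like steps corrected the electronic energies. The electronic energies contain no zero-point energy, while a hydrogen moves in this step. Barriers start from the first minimum, in gas-phase electronic energy. The step takes a climb of 9.1 kcal/mol to the saddle point. A single initial conformer stands behind the barrier. Opening the carboxylate chelate comes before this step and is not in the barrier. Counted from the start, the final form is 4.4 kcal/mol lower. The final form faces 13.5 kcal/mol for the reverse step.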